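`FC(F)(F)[C:3]#[N+:5][O-:2].C[C:6](C)=[CH:9]Cl`

The ring in which the bonds change has five atoms, C3, N5, O2, C9 and C6, and the reaction as drawn is `FC(F)(F)[C:3]#[N+:5][O-:2].C[C:6](C)=[CH:9]Cl>>C[C:6]1(C)[C:3](C(F)(F)F)=[N:5][O:2][C@@H:9]1Cl`.

The step drawn here, read from left to right, is a 1,3-dipolar cycloaddition of a nitrile oxide to an alkene.

The left side holds two separate molecules. In the nitrile oxide, C3, N5 and O2 form a chain, with a positive formal charge on N5 and a negative one on O2. A trifluoromethyl group sits on C3. In the alkene, C6 and C9 are joined by a double bond; C6 carries two methyl groups, while C9 carries a chlorine and a hydrogen. The right side holds one molecule, a five-membered ring containing neighbouring oxygen and nitrogen atoms.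

Two bonds are new on the product side. C3-C6 joins the carbon end of the nitrile oxide to the alkene carbon with the methyl groups, and O2-C9 joins the oxygen end to the alkene carbon with the chlorine. Neither molecule loses a bond outright in the drawing. C6-C9 drops to a single bond. C3-N5, drawn triple on the left, is drawn double on the right. The formal charges on N5 and O2 are gone on the right, and the product is drawn neutral. C6 is a quaternary carbon in the product. C9 is a stereocentre there, drawn with one specific configuration.

A reaction energy here is the product side's energy less the reactant side's, taken between the separate, relaxed molecules of the two sides; in this class two molecules become one; the level is B3LYP-D3(BJ)/def2-SVP in the gas phase, for geometries and harmonic frequencies too; 298.15 K, every species an ideal gas at 1 atm.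

In electronic energy the reaction energy is -48.2 kcal/mol, in free energy -28.4 kcal/mol: this step's correction comes to +19.8 kcal/mol.

Two molecules end as one, so free motion has turned into vibration: the entropy term alone comes to +17.1 kcal/mol; the remaining +2.7 kcal/mol of the correction comes from zero-point energy and thermal enthalpy.

Over all 22,021 computed steps in which two molecules become one, whatever their class, none larger than 28 non-hydrogen atoms, around a median of +18.1 kcal/mol, four in five of the corrections lie from +16.1 kcal/mol to +19.7 kcal/mol; for a step whose class is not counted, that gives: electronic reaction energy plus 18.1 kcal/mol, margin 2.0 kcal/mol. That count is mostly of cycloadditions, though, and a whole class of any kind can lie outside its margin, often at about 15 kcal/mol.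

In this class by itself 1,539 steps are counted: a median correction of +17.3 kcal/mol, with four in five from +15.4 kcal/mol to +18.5 kcal/mol; this step lies over that range.

To estimate the reaction energy in free energy of a further step of this class, add 17.3 kcal/mol to its electronic reaction energy and allow 1.9 kcal/mol, as far as that range reaches from the median; a margin here is on the correction alone, not on the reaction energy's own accuracy.

Here the rule by the count of molecules yields -30.1 kcal/mol and the calculation -28.4 kcal/mol: a gap of 1.7 kcal/mol, inside that rule's margin of 2.0 kcal/mol.

The class's rule yields -48.2 kcal/mol plus 17.3 kcal/mol, that is -30.9 kcal/mol, and leaves 2.5 kcal/mol to the computed -28.4 kcal/mol: outside the class's margin of 1.9 kcal/mol; of the two the rule by the count of molecules lands nearer. This step's electronic reaction energy is better taken from ωB97M-V/def2-TZVP, which on the same geometries gives -55.5 kcal/mol.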